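How far along its path does the saddle point of this step lie, and does it stand where the others of its kind stand?

Let us start with the groups on the labelled atoms of the reactant, `CC(=O)c1ccc([C:4]2=[C:2](C)[C:7](=[O:8])[C:1](=[O:9])[O:6]2)cc1`. C4 carries a phenyl ring, and that phenyl ring has an acetyl group at the para position; the acetyl group lies outside the labelled atoms. C2 carries a methyl group, and C4 and C2 are joined by a double bond. C7 is a carbonyl carbon with O8 on it, and C1 is a second carbonyl carbon with O9 on it. C1 and C7 are bonded to each other, so the two carbonyl groups are neighbours. C1 is also bonded to O6, and O6 is bonded to C4. None of the labelled atoms carries a hydrogen. Counted round, the reactant holds a five-membered ring of four carbons and one oxygen.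

On the other side of the arrow stand `CC(=O)c1ccc([C:4]([C:2](C)=[C:7]=[O:8])=[O:6])cc1` and `[C-:1]#[O+:9]`.

The step drawn here, read from left to right, is a loss of carbon monoxide from a furan-2,3-dione to an alpha-oxoketene.

Now compare the two sides atom by atom. Two bonds break, O6-C1 and C1-C7. These two are all that tie C1 to the rest of the molecule, so C1 leaves with O9 as carbon monoxide. C1-O9 goes from the double bond of the reactant to the triple bond of the product, with a formal negative charge on C1 and a formal positive charge on O9. O6 stays on C4, and O6-C4 rises to a double bond. C4 thereby becomes a ketone carbon, and it keeps its acetylphenyl group. C2-C4 drops to a single bond. C7-C2 rises to a double bond, which gives the ketene unit, with C2 still carrying its methyl group and C7 still carrying O8. The ring of the reactant is open in the product.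

Counted from the minimum at the reactant end of the path, the energies are electronic, at B3LYP-D3(BJ)/def2-SVP in the gas phase; how far a bond has come is measured by the share made of its change in Wiberg bond order from end to end of the path. This step's barrier is 35.4 kcal/mol and its reaction energy +25.3 kcal/mol. The saddle point in numbers: O6-C1 2.13 Å (bond order 0.21) and C1-C7 2.15 Å (bond order 0.30). 73%: so far, on the mean, the two breaking bonds have come at the saddle point; over 158 steps of the class, computed alike, the median is 69%, and the middle eight tenths run from 65% to 74%: this step lies at the upper edge of that span, within a point of its end. Of these steps the half with a reaction energy of +18.8 kcal/mol or under has its saddle points at a median of 67%, the other half at 72%: in this class the bonds have come less far at the saddle points of the less uphill steps; this step is of the more uphill half. Taken class by class, 87 classes computed alike: the classes' saddle points lie at a median of 27% in the third with the most downhill median reaction energies (-107.9 kcal/mol to -31.5 kcal/mol), 39% in the middle third, 51% in the third at the uphill end (-9.5 kcal/mol to +39.7 kcal/mol); this step's class, at +18.8 kcal/mol, belongs to the last third; for related steps textbooks know this direction, the more downhill the earlier the saddle point, as the Hammond postulate. In 78 of every 100 steps of this step's class the bond that stands in O6-C1's place is further along at the saddle point than the one in C1-C7's, in 0 the other way round; in 22 the two are level or no call can be made; for this step no call can be made. A next step of this step's class has 5 points to allow for around the class's median: eight of ten or more of its steps keep within that; less far the less uphill that next step is. This step's reaction energy is better taken from ωB97M-V/def2-TZVP, which on the same geometries gives +17.2 kcal/mol. At ωB97M-V/def2-TZVP the median reaction energy for this step's class would be about +12 kcal/mol in place of +18.8 kcal/mol.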